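As drawn, the azide `CS(=O)(=O)[N:2]=[N+:6]=[N-:3]` carries a methylsulfonyl group on N2, with N6 in the middle of the azide chain and N3 at its free end. The alkyne `COCC[C:7]#[CH:8]` has a hydrogen on C8 and a methylene carbon on C7, and that methylene carbon bears the methoxymethyl group. In `c1cc(C[C:7]#[CH:8])co1` the alkyne is built in the same way, except that the methylene carbon on C7 bears a 3-furyl group. The two reactions are `CS(=O)(=O)[N:2]=[N+:6]=[N-:3].COCC[C:7]#[CH:8]>>COCC[c:7]1[n:3][n:6][n:2](S(C)(=O)=O)[cH:8]1` and `CS(=O)(=O)[N:2]=[N+:6]=[N-:3].c1cc(C[C:7]#[CH:8])co1>>CS(=O)(=O)[n:2]1[n:6][n:3][c:7](Cc2ccoc2)[cH:8]1`. In each of them N2-C8 forms and N3-C7 forms in the same step. Each product holds a five-membered ring of three nitrogens and two carbons. The change sits on neither a reacting atom nor a neighbour of one; it begins two bonds away from C7, beyond the methylene carbon. What does a change at that distance do to the barrier?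

The forecaster reasoned that neither group would be conjugated with the triple bond. It reasoned that any influence on the reacting carbons would pass through saturated carbon alone, and that both groups would withdraw mildly to about the same degree. The forecaster thought that the furan ring might pick up a little extra contact with the sulfonyl azide, and that such contact would stay remote from the forming bonds. The forecaster concluded that the two barriers would be about the same, with a slight gap that would put the 3-furyl member below.

Here the level is ωB97M-V/def2-TZVP//B3LYP-D3(BJ)/def2-SVP in the gas phase, energies are told in electronic energy and a barrier is measured from the separated molecules, save where something else is named. On the comparison itself, the blind forecast that the two barriers would come out about the same does not hold: the barrier in electronic energy above the separated molecules at ωB97M-V/def2-TZVP//B3LYP-D3(BJ)/def2-SVP in the gas phase for the 3-furyl member, 19.4 kcal/mol, is lower than that for the methoxymethyl member, 21.1 kcal/mol. The blind forecast of 0.6 kcal/mol for the gap between the two barriers in electronic energy above the separated molecules at ωB97M-V/def2-TZVP//B3LYP-D3(BJ)/def2-SVP in the gas phase came out 1.1 kcal/mol too small. Read from one member to the other, the barrier in electronic energy above the separated molecules at ωB97M-V/def2-TZVP//B3LYP-D3(BJ)/def2-SVP in the gas phase of the 3-furyl member lies 1.7 kcal/mol below that of the methoxymethyl member.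

How far has each forming bond come at the transition state? The bond orders are of Wiberg's kind, in the IAO basis, at B3LYP-D3(BJ)/def2-SVP. The changed tail hangs from C7, and the terminal carbon C8 stands at the other end of the former triple bond. The bond to inspect at C7 is N3-C7, and its partner is N2-C8. N3-C7 and N2-C8 are about equally far along at the transition state of the 3-furyl member, and at the transition state of the methoxymethyl member, N2-C8 and N3-C7 are about equally far along. As for the place on the path, the transition state is early in both members. Bond by bond, the two members are about the same in the mean share of their change in bond order that the two forming bonds have made, the share of its change in bond order that N2-C8 has made, the share of its change in bond order that N3-C7 has made and the synchronicity, all at the transition state.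

Where the path ends, the reaction energy in electronic energy between the separate, relaxed molecules of the two sides at ωB97M-V/def2-TZVP//B3LYP-D3(BJ)/def2-SVP in the gas phase for the 3-furyl member, -67.9 kcal/mol, is lower than that for the methoxymethyl member, -66.3 kcal/mol. The barriers return in a second reckoning, where the barrier in electronic energy above the separated molecules at B3LYP-D3(BJ)/def2-SVP in the gas phase for the methoxymethyl member, 13.8 kcal/mol, and that for the 3-furyl member, 13.5 kcal/mol, are about the same.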